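Look at what sits around the reacting atoms in `[CH:3](=[CH:2]\c1ncco1)/[CH2:6][B:5]1OCCO1`. Boron B5 stands on the methylene carbon C6, and B5 also carries the two oxygen atoms of its own ring. C6 is joined to C3, C3 is double-bonded to C2, and C2 bears the oxazolyl ring. Now take the whole step: `c1coc(/[CH:2]=[CH:3]/[CH2:6][B:5]2OCCO2)n1>>c1coc([C@@H:2]([CH:3]=[CH2:6])[B:5]2OCCO2)n1`. Read it from left to right and you see that B5-C2 forms and B5-C6 breaks. In the drawing, C3-C2 drops to a single bond and C6-C3 rises to a double bond. The step drawn here, read from left to right, is a 1,3-borotropic shift of an allylboron compound.

What should you expect from these structures alone? The forecaster pictured a single bridged arrangement, with the empty p orbital of boron leaning over the allyl fragment. It reasoned that the two carbon-boron bonds would change in the same motion and in one stage. The forecaster argued that the ring oxygen atoms would feed electron density into boron and weaken its grip on the allyl pi system. It expected a costlier shift than for a boron with only carbon groups. The forecaster reasoned that the oxazolyl ring would be conjugated with the C3-C2 double bond in the reactant and would lose that conjugation in the product. It concluded that the product would be the less stable end and that the transition state would be late.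

Now turn to the calculation. The level is B3LYP-D3(BJ)/def2-SVP in the gas phase and the energies are given in electronic energy, unless something else is named; a barrier is counted from the minimum at the reactant end of the path. For the bonds, charges are IAO charges and bond orders are Wiberg bond orders in the IAO basis. Walk along the path with me, and keep your eye on the distances from B5 to C2 and to C6: at 2% of the stretch of the path in which the bonds change the electronic energy at B3LYP-D3(BJ)/def2-SVP in the gas phase is 17.9 kcal/mol above the minimum at the reactant end of the path, with B5-C2 at 2.51 Å (bond order 0.08), B5-C6 at 1.58 Å (0.90).

Where does the transition state lie? The transition state comes at 53% of the stretch of the path in which the bonds change. What do B5-C2 and B5-C6 look like at that point? At 53% of the stretch of the path in which the bonds change the electronic energy at B3LYP-D3(BJ)/def2-SVP in the gas phase is 42.9 kcal/mol above the minimum at the reactant end of the path, with B5-C2 at 1.85 Å (bond order 0.47), B5-C6 at 1.93 Å (0.42). The blind forecast that the transition state would be late does not hold: the two forming and breaking bonds have made 54% of their change in bond order at the transition state, on average: by that measure (under 40% early, over 60% late) it is central; where it lies on the way, in per cent of the stretch, is another measure.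

How high is the barrier? The calculation gives a 41.4 kcal/mol barrier in electronic energy above the minimum at the reactant end of the path at ωB97M-V/def2-TZVP//B3LYP-D3(BJ)/def2-SVP in the gas phase. The path itself shows a 42.9 kcal/mol barrier in electronic energy above the minimum at the reactant end of the path at B3LYP-D3(BJ)/def2-SVP in the gas phase. The blind forecast of 38.0 kcal/mol for the barrier in electronic energy above the minimum at the reactant end of the path at B3LYP-D3(BJ)/def2-SVP in the gas phase lies 4.9 kcal/mol under the calculated value.

Next, look at B5-C2 and B5-C6 once again: at 75% of the stretch of the path in which the bonds change the electronic energy at B3LYP-D3(BJ)/def2-SVP in the gas phase is 35.9 kcal/mol above the minimum at the reactant end of the path, with B5-C2 at 1.63 Å (bond order 0.74), B5-C6 at 2.24 Å (0.19). At 75% of that stretch the path is not yet at its end: the energy there lies 28.4 kcal/mol above the minimum at the product end of the path. The whole step carries a 7.5 kcal/mol reaction energy in electronic energy between the minima at the two ends of the path at B3LYP-D3(BJ)/def2-SVP in the gas phase.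

Do B5-C2 and B5-C6 change together? The blind forecast that the two bonds would change together along the path is left without a verdict here. And the shape of the path: the forecast that the path would run in one stage holds: along the path the bonds change in one stage.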